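Which bonds have to be made and broken in `C[C:6](=[O:2])[N-:7][N+:9]#[C:3]c1ncco1>>C[c:6]1[o:2][c:3](-c2ncco2)[n:9][n:7]1`?

As drawn, from left to right, this step is a ring closure of an N-acyl nitrile imine to a 1,3,4-oxadiazole.

One bond forms, C3-O2. All the bonds of the reactant stay in place, three of them with a new order. C6-O2 drops from a double bond to a single bond, C3-N9 drops from a triple bond to a double bond, and N7-C6 rises to a double bond.

What does the reactant look like at these atoms? It holds an open chain of five reacting atoms: O2, C6, N7, N9 and C3, in that sequence. O2 is the carbonyl oxygen, and it carries no other bond. C6 is the carbonyl carbon, joined to O2, N7 and a methyl group. N7 has a formal negative charge and is bonded to C6 and N9 alone. N9 has a formal positive charge and is bonded to N7 and C3 alone. The two formal charges cancel, and the molecule is neutral overall.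

What sits at the far end of the chain? C3 bears an oxazole ring, attached through the ring carbon that stands between the ring nitrogen and the ring oxygen. The oxazole ring and the methyl group have no bond among those that change.

Which atoms meet? O2 and C3 are the two ends of the chain, so the new bond closes a ring.

What is new in the product? It carries a five-membered ring of one oxygen, two nitrogens and two carbons, and the formal charges are gone. O2 now bridges C3 and C6, and these two ring carbons bear the oxazole ring and the methyl group.

On geometries from B3LYP-D3(BJ)/def2-SVP throughout: electronic energies in the gas phase, with barriers from the reactant at its lowest located minimum.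

This step's barrier is 8.5 kcal/mol at M06-2X/def2-TZVP and 4.7 kcal/mol at ωB97M-V/def2-TZVP: it moves by -3.8 kcal/mol.

Among the 44 steps of its class computed alike the median move is -3.3 kcal/mol; between -3.6 kcal/mol and -3.2 kcal/mol lie eight of ten: this step lies under the lower end of that span.

The barrier at M06-2X/def2-TZVP with the class's median added came within 0.3 kcal/mol of the barrier at ωB97M-V/def2-TZVP in eight of ten or more of these steps: allow for as much on a next step of the class.

For this step the sum is 5.2 kcal/mol and the barrier at ωB97M-V/def2-TZVP 4.7 kcal/mol: 0.5 kcal/mol apart, outside the allowance.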